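The bicyclic reactant of the first member, `COc1ccccc1[C:4]1=[C:7](C#N)[C@H:1]2O[C@@H:8]1[CH:9]=[CH:5]2`, carries a 2-methoxyphenyl group on C4 and a cyano group on C7, and an oxygen atom bridges C1 and C8. In the second member, `C[Si](C)(C)O[C:4]1=[C:7](C#N)[C@@H:1]2O[C@H:8]1[CH:9]=[CH:5]2`, a trimethylsiloxy group stands on C4, and the cyano group and the bridged skeleton stay in place. The reaction as drawn, `COc1ccccc1[C:4]1=[C:7](C#N)[C@H:1]2O[C@@H:8]1[CH:9]=[CH:5]2>>COc1ccccc1[C:4]#[C:7]C#N.o1[cH:1][cH:5][cH:9][cH:8]1`, opens this skeleton: two bonds break, furan leaves, and the alkyne `COc1ccccc1[C:4]#[C:7]C#N` remains, or `C[Si](C)(C)O[C:4]#[C:7]C#N` in the second member. The varied group sits directly on a reacting atom. C8-C4 breaks at C4, the atom that keeps the varied group in the alkyne. C1-C7 breaks at the neighbouring atom C7, which holds the cyano group.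

The forecaster pictured a transition state with charge separated across C4 and C7, and it reasoned that the question would be how well each group on C4 could support that charge. The forecaster reasoned that the oxygen of the trimethylsiloxy group would push electron density through C4 toward the cyano group. That push should lower the barrier. The 2-methoxyphenyl group should act as a much weaker donor, working only through its aryl ring. Some stabilization of the siloxy reactant would cancel part of that advantage. The forecaster expected the trimethylsiloxy member to have the lower barrier, and it guessed a figure for the gap.

What follows is electronic energy at ωB97M-V/def2-TZVP on geometries from B3LYP-D3(BJ)/def2-SVP in the gas phase wherever nothing else is named, with each barrier counted from the reactant at its lowest located minimum. The blind forecast that the trimethylsiloxy member would have the lower barrier does not hold: the barrier in electronic energy above the reactant at its lowest located minimum at ωB97M-V/def2-TZVP//B3LYP-D3(BJ)/def2-SVP in the gas phase for the trimethylsiloxy member, 45.0 kcal/mol, is higher than that for the 2-methoxyphenyl member, 40.5 kcal/mol. As to the size of the gap, the blind forecast of 3.0 kcal/mol for the gap by which the trimethylsiloxy member would lie below the other, both barriers taken in electronic energy above the reactant at its lowest located minimum at ωB97M-V/def2-TZVP//B3LYP-D3(BJ)/def2-SVP in the gas phase, came out 7.5 kcal/mol too large. Between the members, the barrier in electronic energy above the reactant at its lowest located minimum at ωB97M-V/def2-TZVP//B3LYP-D3(BJ)/def2-SVP in the gas phase of the trimethylsiloxy member lies 4.5 kcal/mol above that of the 2-methoxyphenyl member. For comparison, the barrier in electronic energy above the reactant at its lowest located minimum at B3LYP-D3(BJ)/def2-SVP in the gas phase for the 2-methoxyphenyl member, 33.4 kcal/mol, is lower than that for the trimethylsiloxy member, 37.0 kcal/mol.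

The bond to ask about at the saddle point is C8-C4, the one at the atom that bears the varied group. C8-C4 at the transition state of the 2-methoxyphenyl member, 2.08 Å, is longer than that bond at the transition state of the trimethylsiloxy member, 1.91 Å. The bond at the neighbouring atom C7 comes next. C1-C7 at the transition state of the trimethylsiloxy member, 2.54 Å, is longer than that bond at the transition state of the 2-methoxyphenyl member, 2.25 Å. How far each bond has come is a matter of bond order. Bond orders are Wiberg bond orders in the IAO basis, at B3LYP-D3(BJ)/def2-SVP. C1-C7 is further along than C8-C4 at the transition state of the trimethylsiloxy member. Over both breaking bonds, the mean share of their change in bond order that the two breaking bonds have made at the transition state of the 2-methoxyphenyl member, 61%, and that at the transition state of the trimethylsiloxy member, 63%, are about the same. How evenly the two bonds change is a separate question, and here the synchronicity at the transition state of the 2-methoxyphenyl member, 0.92, is larger than that at the transition state of the trimethylsiloxy member, 0.77. As for the place of the saddle point on the path, the transition state is late in both members. Beyond it lie the separated alkyne and furan, and the reaction energy in electronic energy between the separate, relaxed molecules of the two sides at ωB97M-V/def2-TZVP//B3LYP-D3(BJ)/def2-SVP in the gas phase for the 2-methoxyphenyl member, 18.0 kcal/mol, is lower than that for the trimethylsiloxy member, 23.0 kcal/mol.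

And which C8-C4 distance stands beside which barrier?

In this pair the lower barrier in electronic energy above the reactant at its lowest located minimum at ωB97M-V/def2-TZVP//B3LYP-D3(BJ)/def2-SVP in the gas phase goes with the longer C8-C4 distance at the transition state.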